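As drawn in `COCc1ccccc1-[n:5]1[n:7][n:1][c:6](C)[n:4]1>>COCc1ccccc1[N-:5][N+:4]#[C:6]C.[N:7]#[N:1]`, an aryl group sits on the ring nitrogen N5 and a methyl group on the ring carbon C6. As drawn, from left to right, this step is a loss of dinitrogen from a 2-substituted tetrazole to a nitrile imine. The left side is one molecule, `COCc1ccccc1-[n:5]1[n:7][n:1][c:6](C)[n:4]1`, with a five-membered ring of four nitrogen atoms and one carbon atom, and no atom in it bears a formal charge. The ring runs from N5 through N7, N1, C6 and N4 and closes back on N5. N7, N1 and N4 carry no substituent. The aryl group on N5 is a benzene ring with a methoxymethyl group at the position ortho to N5. The right side is two molecules. C6-N1 breaks and N5-N7 breaks, and no new bond is drawn between atoms that stand apart on the left side. These two bonds are the ones that tie the pair N7 and N1 to the remaining ring atoms. One product is the nitrile imine `C[C:6]#[N+:4][N-:5]c1ccccc1COC`, an open chain with the aryl group at one end and the methyl group at the other. In it N5 bears a formal negative charge and N4 a formal positive charge, and C6-N4 is drawn as a triple bond. The other product is dinitrogen, `[N:7]#[N:1]`, made up of N7 and N1, with N7-N1 drawn as a triple bond.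

In this class one molecule becomes two; energies, geometries and harmonic frequencies alike come from B3LYP-D3(BJ)/def2-SVP, gas phase; both reaction energies are taken between the separate, relaxed molecules of the two sides, the reactant side's energy being taken off the product side's; each species counts as an ideal gas at 1 atm, 298.15 K. The correction of this step is -16.7 kcal/mol: its reaction energy is 19.9 kcal/mol in electronic energy and 3.2 kcal/mol in free energy. One molecule ends as two, so vibration has turned into free motion: the entropy term alone comes to -13.5 kcal/mol; the remaining -3.2 kcal/mol of the correction comes from zero-point energy and thermal enthalpy. Over all 8,144 computed steps in which one molecule becomes two, whatever their class, none larger than 24 non-hydrogen atoms, the median correction is -15.1 kcal/mol, four in five from -17.1 kcal/mol to -13.3 kcal/mol; without a class to go by, the estimate is the electronic reaction energy less 15.1 kcal/mol, give or take 2.0 kcal/mol. The margin is too narrow for some kinds of splitting, though, which take off about 18 kcal/mol. -16.5 kcal/mol is the median correction of 274 counted steps of this one class; four in five of them lie from -17.2 kcal/mol to -15.7 kcal/mol; this step's own correction lies inside that range. The class's rule gives a further step's reaction energy in free energy as its electronic reaction energy less 16.5 kcal/mol, give or take 0.8 kcal/mol, as far as that range reaches from the median; both margins are on the correction between the two kinds of energy, neither on the level's own error. For this step the coarser estimate is 4.8 kcal/mol, the computed value 3.2 kcal/mol: 1.6 kcal/mol away, inside the coarser rule's margin of 2.0 kcal/mol. Worked with the class's median, 19.9 kcal/mol less 16.5 kcal/mol comes to 3.4 kcal/mol, 0.2 kcal/mol from the computed 3.2 kcal/mol, inside the class's margin of 0.8 kcal/mol; here the class's rule comes nearer.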